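The bonds to be made in `Brc1ccc([C:9]#[N+:5][S-:3])cc1.C[C:8]#[C:2]Br>>C[c:8]1[s:3][n:5][c:9](-c2ccc(Br)cc2)[c:2]1Br` are C9-C2 and S3-C8, and the two drawn as triple bonds, C9-N5 and C2-C8, give up that bond order.

As drawn, from left to right, this step is a 1,3-dipolar cycloaddition of a nitrile sulfide to an alkyne.

The nitrile sulfide `Brc1ccc([C:9]#[N+:5][S-:3])cc1` offers a chain of three atoms: C9 is triple-bonded to N5, which carries the formal positive charge, and N5 is singly bonded to S3, which carries the formal negative charge. C9 also bears a para-bromophenyl group, and the bromine of that group stays in place throughout the step. The alkyne `C[C:8]#[C:2]Br` has two different ends: C8 bears a methyl group and C2 bears a bromine atom, with the triple bond C2-C8 between them. Between them the two reactants supply five reacting atoms, three from the chain and two from the alkyne. Two orientations of the partners can be drawn, and the step at hand is the one in which C9, the carbon end of the chain, meets C2, the carbon bearing bromine, while S3, the sulfur end, meets C8, the carbon bearing methyl.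

The product `C[c:8]1[s:3][n:5][c:9](-c2ccc(Br)cc2)[c:2]1Br` is an isothiazole, a five-membered ring of sulfur, nitrogen and three carbons, and that ring is what is new in it. C9-C2 and S3-C8 close it, the para-bromophenyl group, the bromine and the methyl group are now ring substituents on C9, C2 and C8, and S3 and N5 are drawn with no formal charge.

Gas phase, electronic energies, barriers from the separated molecules; the geometries come from B3LYP-D3(BJ)/def2-SVP.

This step's barrier is 18.5 kcal/mol at B3LYP/def2-SVP and 9.0 kcal/mol at B3LYP-D3(BJ)/def2-SVP: it moves by -9.5 kcal/mol.

Eight of ten of the 322 steps of its class computed alike show a move between -10.0 kcal/mol and -6.3 kcal/mol, with a median of -8.1 kcal/mol: this step lies inside that span.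

The barrier at B3LYP/def2-SVP with the class's median added came within 1.9 kcal/mol of the barrier at B3LYP-D3(BJ)/def2-SVP in eight of ten or more of these steps: allow for as much on a next step of the class.

For this step the sum is 10.4 kcal/mol and the barrier at B3LYP-D3(BJ)/def2-SVP 9.0 kcal/mol: 1.4 kcal/mol apart, within the allowance; without the median added the miss is 9.5 kcal/mol; this step is itself among the 322 steps counted.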